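In `[NH:5]=[CH2:4].C/C(O)=[N:2]\[CH:3]=O>>C/C(O)=[N:2]/[CH2:4][NH:5][CH:3]=O`, N2 is bonded to the formyl carbon C3 and, by a double bond, to a carbon that bears a methyl and a hydroxyl group; the other molecule has only hydrogens on C4 and N5. The bonds that change in this step: two carbon-nitrogen bonds form, a carbon-nitrogen bond breaks and a carbon-nitrogen double bond becomes a single bond; the members of its class, steps that start from two molecules, drawn from a public data set and recomputed here, share this pattern. In the steps of one class the same bonds change and the same ones share an atom; the members have at most 10 non-hydrogen atoms.

What does each molecule bring? `[NH:5]=[CH2:4]` is an imine of two non-hydrogen atoms: C4 is a methylene end with two hydrogens, and N5 carries one hydrogen. `C/C(O)=[N:2]\[CH:3]=O` is an open chain. Its C3 bears one hydrogen and a doubly bonded oxygen, and N2 carries no hydrogen. Two atoms of each molecule react: C4 and N5 from the imine, N2 and C3 from the chain.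

Which atoms join? C4-N2 forms between the methylene end and the nitrogen of the chain. N5-C3 forms between the imine nitrogen and the formyl carbon. C3-N2 breaks, and C4-N5 drops to a single bond. At the saddle point the reacting atoms form a ring of four atoms: N2, C3, N5 and C4.

What is new in the product? In `C/C(O)=[N:2]/[CH2:4][NH:5][CH:3]=O` a methylene group, C4, links N2 to N5, and the formyl group stands on N5, which bears one hydrogen.

B3LYP-D3(BJ)/def2-SVP for energies, geometries and harmonic frequencies alike, ideal gases at 298.15 K and 1 atm each; in this class two molecules meet at the saddle point, and barriers count from the separated molecules. From electronic to Gibbs free energy a barrier adds three changes: zero-point energy, thermal enthalpy, and entropy times minus the temperature. A correction of +13.9 kcal/mol leads from this step's barrier of 37.4 kcal/mol in electronic energy to 51.3 kcal/mol in free energy. +13.4 kcal/mol is the entropy term by itself: where two molecules moved and turned freely, one unit does so at the saddle point, and the rest has become vibration. In the 102 steps counted for this class the median correction is +13.9 kcal/mol, four in five from +12.0 kcal/mol to +15.1 kcal/mol; this step's correction lies inside that range. Adding 13.9 kcal/mol to the electronic barrier of each of these steps gave the one in free energy to within 1.9 kcal/mol in at least four cases in five: the margin to keep. For this step the sum is 51.3 kcal/mol, the computed barrier 51.3 kcal/mol: a gap of 0.0 kcal/mol, inside the margin.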